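`CO[C:4]([C:1](C)=[CH2:9])=[CH2:2].FC(F)[CH:3]=[O:5]`

The one change sits on C3. I draw the difluoromethyl member: `CO[C:4]([C:1](C)=[CH2:9])=[CH2:2].FC(F)[CH:3]=[O:5]>>CO[C:4]1=[C:1](C)[CH2:9][C@@H:3](C(F)F)[O:5][CH2:2]1`. C3 is the carbonyl carbon of the aldehyde, and here it carries the difluoromethyl group. In the other member the aldehyde is `[O:5]=[CH:3]c1ncco1`, and there C3 carries the oxazol-2-yl group. The diene `C=C(C)C(=C)OC` is the same in both. Nothing else differs.

Where does that put the group? I walk the reacting atoms. C9 is the methylene end attached to C1, the carbon with the methyl group. It forms a new bond to C3. C2 is the other methylene end, attached to C4, the carbon with the methoxy group. It forms a new bond to O5. Two bonds form: C9-C3 and C2-O5. I count the ring as drawn: C1, C9, C3, O5, C2, C4. Six atoms. C1-C4 rises to a double bond, and C1-C9, C2-C4 and C3-O5 drop to single bonds. C3 gains a bond, and the varied group stands directly on it. O5 is the neighbour of C3.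

Three questions are open. How high is each barrier? What happens to each new bond when the group on C3 is changed? How evenly do the two bonds form in each member?

I need energies now. The setting, unless another is named: electronic energy, ωB97M-V/def2-TZVP//B3LYP-D3(BJ)/def2-SVP, the gas phase, with a barrier measured from the separated molecules. The members are compared by their exo transition states, and the endo ones are left out. In the calculation, going from the difluoromethyl member to the oxazol-2-yl member raises the barrier in electronic energy above the separated molecules at ωB97M-V/def2-TZVP//B3LYP-D3(BJ)/def2-SVP in the gas phase by 5.0 kcal/mol, from 21.4 kcal/mol to 26.4 kcal/mol.

Next, the transition states. I want bond orders as well as distances. By bond order is meant the Wiberg bond order in the IAO basis, at B3LYP-D3(BJ)/def2-SVP. I place each structure on its path: the transition state is central in both members.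

I begin with C9-C3. It is the bond on the carbon that carries the group. In the optimised structures, C9-C3 at the transition state of the difluoromethyl member, 1.95 Å, is shorter than that bond at the transition state of the oxazol-2-yl member, 2.06 Å.

Then C2-O5, the bond on the neighbour of that carbon. Here C2-O5 at the transition state of the oxazol-2-yl member, 1.97 Å, is shorter than that bond at the transition state of the difluoromethyl member, 2.17 Å.

Which of the two new bonds has come further in the difluoromethyl member? C9-C3 is further along than C2-O5 at the transition state of the difluoromethyl member.

How evenly do the two bonds change? The synchronicity at the transition state of the difluoromethyl member, 0.73, is smaller than that at the transition state of the oxazol-2-yl member, 0.94.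

How far have they come on average? The mean share of their change in bond order that the two forming bonds have made at the transition state of the difluoromethyl member, 41%, and that at the transition state of the oxazol-2-yl member, 45%, are about the same.

Now the end of the step. For the products, the reaction energy in electronic energy between the separate, relaxed molecules of the two sides at ωB97M-V/def2-TZVP//B3LYP-D3(BJ)/def2-SVP in the gas phase for the oxazol-2-yl member, -24.1 kcal/mol, is higher than that for the difluoromethyl member, -29.8 kcal/mol.

I look once more at the two members. The barrier in electronic energy above the separated molecules at B3LYP-D3(BJ)/def2-SVP in the gas phase for the oxazol-2-yl member, 20.8 kcal/mol, is higher than that for the difluoromethyl member, 14.1 kcal/mol.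

Does the C2-O5 distance at the transition state go along with the barrier here?

In this pair the lower barrier in electronic energy above the separated molecules at ωB97M-V/def2-TZVP//B3LYP-D3(BJ)/def2-SVP in the gas phase goes with the longer C2-O5 distance at the transition state.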